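At the reactant end of the path, before any bond has started to change, there is one molecule, `CO[C:2]1=[C:1](c2ncco2)[CH2:4][S:7](=O)(=O)[CH2:8]1`. The reaction as drawn is `CO[C:2]1=[C:1](c2ncco2)[CH2:4][S:7](=O)(=O)[CH2:8]1>>CO[C:2]([C:1](c1ncco1)=[CH2:4])=[CH2:8].O=[S:7]=O`. The step drawn here, read from left to right, is a cheletropic loss of sulfur dioxide from a 3-sulfolene to a diene.

What does the ring look like at this end? Going round it, the atoms are C1, C2, C8, S7 and C4: five ring atoms, four of them carbon and one sulfur. C1 and C2 share the ring double bond. C4 and C8 are methylene groups, and each is bonded to S7. The sulfur also carries two oxygens, each drawn with a double bond.

Which groups sit on or next to the reacting atoms? C2 carries a methoxy group, bonded through its oxygen. C1 carries an oxazole ring, bonded through the ring carbon that stands between the ring nitrogen and the ring oxygen. The two carbons of the ring double bond therefore bear different groups. C4 and C8 bear hydrogens and no other substituent, but their surroundings differ as well: C4 is the neighbour of the carbon with the oxazole ring, and C8 is the neighbour of the carbon with the methoxy group.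

Which bonds break? C4-S7 breaks and C8-S7 breaks. These are two bonds, both to the sulfur, and with them the five-membered ring is gone. S7 departs with both of its oxygens as `O=S=O`. No new bond appears between atoms that were apart in the reactant.

What becomes of the four carbons left behind? C4-C1 rises to a double bond. C2-C8 rises to a double bond. C1-C2 drops to a single bond. The result is the diene `CO[C:2]([C:1](c1ncco1)=[CH2:4])=[CH2:8]`, an open chain that runs C4, C1, C2, C8, with a double bond at each end and a single bond in the middle.

Where do the groups end up? C4 and C8 are now the two methylene ends of the chain. The oxazole ring stays on C1 and the methoxy group stays on C2, so both substituents stand on the two inner carbons of the diene.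

At B3LYP-D3(BJ)/def2-SVP in the gas phase: electronic energies, counted from the minimum at the reactant end of the path; a bond's progress is the share made of its change in Wiberg bond order between the path's two ends. This step's barrier is 20.6 kcal/mol and its reaction energy -0.4 kcal/mol. At the saddle point C4-S7 measures 2.42 Å (bond order 0.30) and C8-S7 measures 2.15 Å (bond order 0.44).

The 408 steps of its class, computed alike, have a median of 54% for how far the two breaking bonds have come at the saddle point, and eight of ten lie between 50% and 58%; here it is 53% on the mean: this step lies inside that span. Cut in two at their median reaction energy, +1.1 kcal/mol, these steps stand so: the half with the lower reaction energies has its saddle points at a median of 54%, the other half at 55%: within a point of each other: in this class the two halves do not part; this step is of the half with the lower reaction energies. Its class beside two others computed alike, in the order of their median reaction energies; each gives that median and the median of how far the bonds have come at the saddle points: 57 steps of the kind a 1,3-dipolar cycloaddition of an azomethine imine to an alkyne: -58.7 kcal/mol, 24%; 174 steps of the kind a 6 pi electrocyclic ring closure: -22.7 kcal/mol, 40%; this step's own class, 408 steps: +1.1 kcal/mol, 54%. On a next step of this step's class allow for 4 points to either side of the class's median: eight of ten or more of its steps lie within that. Oxidised sulfur needs a larger basis than def2-SVP. With the geometries unchanged, a better level, ωB97M-V/def2-TZVP, gives this step a barrier of 34.3 kcal/mol and a reaction energy of +12.0 kcal/mol. In electronic energy the step is therefore uphill, not downhill. At ωB97M-V/def2-TZVP the median reaction energy for this step's class would be about +14 kcal/mol in place of +1.1 kcal/mol.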